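`N#CC[N:7]=[N+:4]=[N-:6].C[C:2](Oc1ccccc1)=[CH2:5]`

Start with what stays the same in both reactions: the molecule `[CH2:5]=[C:2](C)Oc1ccccc1` takes up an azide, and the same two new bonds form, N7-C2 and N6-C5, closing a ring of five atoms. Here is the cyanomethyl member as drawn: `N#CC[N:7]=[N+:4]=[N-:6].C[C:2](Oc1ccccc1)=[CH2:5]>>C[C@@:2]1(Oc2ccccc2)[N:7](CC#N)[N:4]=[N:6][CH2:5]1`. On the one side, C2 carries the methyl and the phenoxy group, and C5 is the methylene end. On the other side, N7 and N6 are the two end atoms of the azide, with N4 between them.

What changes, then? One thing: the group on N7. You have `N#CC[N:7]=[N+:4]=[N-:6]` in the cyanomethyl member, where a methylene stands between N7 and the cyano group, and `C=C[N:7]=[N+:4]=[N-:6]` in the vinyl member, where N7 sits directly on a carbon of the double bond. N7 gains a bond in the reaction. The change therefore sits right on a reacting atom. Ask yourself two things. How high is the barrier in each member? And how far has N7-C2, the bond at the changed atom, come beside N6-C5?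

Take the barrier. For this case, energies are given in electronic energy at ωB97M-V/def2-TZVP//B3LYP-D3(BJ)/def2-SVP in the gas phase and a barrier is counted from the separated molecules, unless something else is named. In the calculation, going from the cyanomethyl member to the vinyl member raises the barrier in electronic energy above the separated molecules at ωB97M-V/def2-TZVP//B3LYP-D3(BJ)/def2-SVP in the gas phase by 2.1 kcal/mol, from 17.9 kcal/mol to 20.0 kcal/mol.

Now look at each transition state. By bond order is meant the Wiberg bond order in the IAO basis, by charge the IAO charge, at B3LYP-D3(BJ)/def2-SVP. Which of the two new bonds has come further? At the transition state of the cyanomethyl member, N7-C2 is less advanced than N6-C5, and at the transition state of the vinyl member, N7-C2 is less advanced than N6-C5. How evenly do the two bonds change? The synchronicity at the transition state of the cyanomethyl member, 0.65, is smaller than that at the transition state of the vinyl member, 0.73. And what sits on the atom that carries the group? The charge on N7 at the transition state of the cyanomethyl member, -0.29 e, is more negative than that at the transition state of the vinyl member, -0.23 e. Where on the path do these structures stand? The transition state is early in both members. Beyond that, the two members are about the same in the mean share of their change in bond order that the two forming bonds have made, the charge on N6, the charge on C2 and the charge on C5, all at the transition state.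

Where does the step end? The reaction energy in electronic energy between the separate, relaxed molecules of the two sides at ωB97M-V/def2-TZVP//B3LYP-D3(BJ)/def2-SVP in the gas phase for the vinyl member, -31.6 kcal/mol, is higher than that for the cyanomethyl member, -32.7 kcal/mol. Finally, return to the barriers and set this comparison beside the one you started from: the barrier in electronic energy above the separated molecules at B3LYP-D3(BJ)/def2-SVP in the gas phase for the cyanomethyl member, 10.5 kcal/mol, is lower than that for the vinyl member, 12.6 kcal/mol.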